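Notes to self on the azide plus the pyridyl alkyne, for when I come back to this. Start with the azide as drawn, `COC(=O)[N:8]=[N+:1]=[N-:2]`. The ester group sits on N8: its carbonyl carbon is bonded straight to that nitrogen and carries a methoxy group on its other side. N1 is the middle nitrogen with the formal positive charge, and N2 is the terminal nitrogen with the formal negative charge. Now the alkyne, `C[C:3]#[C:5]c1ccccn1`. C3 carries a methyl group, and C5 carries a pyridyl ring, attached through the ring carbon next to the ring nitrogen. Neither partner has two alike ends, so the two can line up in two ways.

Path 1 is drawn as `COC(=O)[N:8]=[N+:1]=[N-:2].C[C:3]#[C:5]c1ccccn1>>COC(=O)[n:8]1[n:1][n:2][c:5](-c2ccccn2)[c:3]1C`. The new bonds there are N8-C3 and N2-C5: the ester-bearing nitrogen goes to the methyl carbon, the terminal nitrogen to the pyridyl carbon. Path 2 is drawn as `COC(=O)[N:8]=[N+:1]=[N-:2].C[C:3]#[C:5]c1ccccn1>>COC(=O)[n:8]1[n:1][n:2][c:3](C)[c:5]1-c1ccccn1`. Here the pairing is crossed: N8-C5 forms and N2-C3 forms. Two bonds form on each path, and each product has a ring of five atoms made of N8, N1, N2, C3 and C5.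

From these structures the forecaster reasoned that the ester group would drain electron density from the azide. It thought that the main interaction should then be the filled orbital of the alkyne with the empty orbital of the azide. It reasoned that the pyridyl ring would polarise the triple bond and make C5 the more electrophilic carbon, which is probably mistaken, as this electron-poor ring should make the far carbon, C3, the more electrophilic one. The forecaster argued that N2 should reach for C5, and that N8 should close onto C3. Path 2 would bring the ester group near the pyridyl ring and should twist that ring out of conjugation. The forecaster expected that path 1 would have the lower barrier.

Energies are given in electronic energy at ωB97M-V/def2-TZVP//B3LYP-D3(BJ)/def2-SVP in the gas phase and a barrier is counted from the separated molecules, unless something else is named. On the two barriers, the blind forecast that path 1 would have the lower barrier does not hold: the barrier in electronic energy above the separated molecules at ωB97M-V/def2-TZVP//B3LYP-D3(BJ)/def2-SVP in the gas phase on path 2, 21.4 kcal/mol, and that on path 1, 21.5 kcal/mol, are about the same. As a gap, the barrier in electronic energy above the separated molecules at ωB97M-V/def2-TZVP//B3LYP-D3(BJ)/def2-SVP in the gas phase of path 1 and that of path 2 lie 0.1 kcal/mol apart, which counts as about the same. Path 2 and path 1 lie too close to name a winner.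

Now the saddle points. Bond orders are Wiberg bond orders in the IAO basis, at B3LYP-D3(BJ)/def2-SVP. How far has each new bond come, and what do the two paths look like there? At the transition state of path 1 the reacting atoms form a ring of five atoms. N8-C3 has made 18% of its change in bond order at the transition state of path 1, and N2-C5 has made 23% of its change in bond order. N2-C5 and N8-C3 are about equally far along at the transition state of path 1. Over on path 2, N8-C5 has made 19% of its change in bond order at the transition state of path 2, and N2-C3 has made 26% of its change in bond order. The transition state is early in both paths. Setting the two saddle points next to each other, the two paths are about the same in the mean share of their change in bond order that the two forming bonds have made and the synchronicity, all at the transition state.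

The products are different molecules. In the path 1 product the ester group on N8 has the methyl-bearing C3 as ring neighbour, and the pyridyl ring is on C5, bonded to N2. In the path 2 product the ester group on N8 has the pyridyl-bearing C5 as ring neighbour, and the methyl group is on C3, bonded to N2. For these two product sides, the reaction energy in electronic energy between the separate, relaxed molecules of the two sides at ωB97M-V/def2-TZVP//B3LYP-D3(BJ)/def2-SVP in the gas phase on path 1, -69.8 kcal/mol, is lower than that on path 2, -63.7 kcal/mol. One last pair of barriers: the barrier in electronic energy above the separated molecules at B3LYP-D3(BJ)/def2-SVP in the gas phase on path 2, 14.5 kcal/mol, and that on path 1, 14.8 kcal/mol, are about the same.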